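Bonds to make and break in `C[C:6]#[N+:9][CH2-:4].C[C:7](Oc1ccccc1)=[CH2:5]>>C[C:6]1=[N:9][CH2:4][CH2:5][C@:7]1(C)Oc1ccccc1`: C6-C7 and C4-C5 form, and no bond breaks outright. As drawn, from left to right, this step is a 1,3-dipolar cycloaddition of a nitrile ylide to an alkene. In the ylide, C6 carries a methyl group and a triple bond to N9, which has the formal positive charge. N9 is singly bonded to C4, a methylene end with the formal negative charge. The alkene partner is a phenyl ether: C7 bears a methyl group and the phenoxy oxygen and is double-bonded to C5, a bare methylene end. Each end of the ylide takes one alkene carbon, C6 bonding to C7 and C4 bonding to C5. C7-C5 drops to a single bond, and the triple bond between C6 and N9 becomes a double bond. New in the product is a five-membered ring of C6, N9, C4, C5 and C7, a cyclic imine with no formal charges, and C7 is now a stereocentre bearing methyl, phenoxy, C5 and C6. Gas phase, electronic energies, barriers from the separated molecules; the geometries come from B3LYP-D3(BJ)/def2-SVP. 10.2 kcal/mol at M06-2X/def2-TZVP, 10.0 kcal/mol at ωB97M-V/def2-TZVP: this step's barrier moves by -0.2 kcal/mol between the two. In its class 250 steps are computed alike, median move -0.2 kcal/mol; between -0.5 kcal/mol and +0.1 kcal/mol fall eight of ten moves: this step lies inside that span. Little comes from the class's median move, -0.2 kcal/mol, so look to the allowance; the class's median added to the barrier at M06-2X/def2-TZVP estimates the barrier at ωB97M-V/def2-TZVP for a next step computed alike, 0.3 kcal/mol being the allowance: it held in eight of ten or more of these steps. With no median added, this step's two barriers, 10.2 kcal/mol and 10.0 kcal/mol, are 0.2 kcal/mol apart; adding the median gives 10.0 kcal/mol and leaves 0.0 kcal/mol: within the allowance. The 250 steps counted include this step.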